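A: Given `c1(OC[C@@H]2CCCN2C)cc(c[n:5]c1)Br.CNC([CH2:1][Cl:2])=O>>N1([C@H](COc2cc(c[n+:5](c2)[CH2:1]C(=O)NC)Br)CCC1)C.[Cl-:2]`, the forecaster reasoned that two neutral molecules would become an ion pair.

B: What class of step is that?

A: In kind, the step is a halide displacement at carbon by a pyridine-type nitrogen. N5 is the ring nitrogen of the substrate, and C1 in the chloroacetamide bears Cl2. N5-C1 forms and C1-Cl2 breaks.

B: What would an ion pair mean for the barrier?

A: The forecaster reasoned that only the attraction between the partners would stabilise the separating charges. That should push the barrier up.

B: Which features of the substrate did it weigh?

A: The forecaster reasoned that the bromine and the ether oxygen meta to N5 would withdraw electron density and weaken the nucleophile. That should raise the barrier somewhat.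

B: And the chloroacetamide?

A: The forecaster judged that the amide carbonyl next to C1 should make attack at that carbon easier. It pictured the amide hydrogen turning towards the departing chlorine, which should lower the barrier noticeably.

B: Did anything pull against that?

A: The forecaster assumed that the amide hydrogen would bind the partners to each other before reaction. Part of that attraction should be given up at the saddle point, and that loss should raise the barrier as counted.

B: What about the two bonds at the saddle point?

A: The forecaster expected C1-Cl2 to be stretched well beyond its normal length. It expected N5-C1 to be clearly longer than in the product but well developed.

B: Now the calculation. What stands behind it?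

A: The origin of the coordinates and energies is a neural network potential, OrbMol v2. Barriers start from the partners' complex, as gas-phase electronic energy, except where stated.

B: How high does the barrier lie?

A: The step has a 32.0 kcal/mol barrier. The blind forecast of 25.0 kcal/mol for the barrier ended up 7.0 kcal/mol too low. The path was followed from one starting conformer.

B: What does the saddle point look like around C1?

A: The charges and the Wiberg bond orders were computed with GFN2-xTB. The three reacting atoms stand with N5-C1-Cl2 at 173° at the saddle.

B: How far have the two bonds changed there?

A: The structure carries an N5-C1 bond order of 0.38 in the transition state beside a C1-Cl2 bond order of 0.49.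

B: And in lengths, for the bond that breaks?

A: The optimised structures have C1-Cl2 measuring 1.79 Å at the path's start and C1-Cl2 at 2.33 Å in the transition structure. The forecast of 2.30 Å for C1-Cl2 ended up 0.03 Å too short.

B: And for the bond that forms?

A: The calculation places N5-C1 at 1.48 Å at the product end and N5-C1 at 1.95 Å at the transition state. The guess of 1.97 Å for N5-C1 came out 0.02 Å too long. The potential imitates ωB97M-V in def2-TZVPD.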